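For `CO[C@@H:7]1[C:3](=O)[CH:5]=[C:8]1c1ccc(Br)cc1>>CO/[CH:7]=[C:8](\c1ccc(Br)cc1)[CH:5]=[C:3]=O`, one bond has to be broken, C3-C7, and no bond has to be made between atoms that stand apart in the reactant; C3-C5, C8-C7 and C5-C8 stay in place as links between their atoms and change in order. The step drawn here, read from left to right, is an electrocyclic ring opening of a cyclobutenone to a vinylketene.

The reactant, `CO[C@@H:7]1[C:3](=O)[CH:5]=[C:8]1c1ccc(Br)cc1`, carries a four-membered carbocycle whose atoms run C7, C3, C5, C8 and back to C7. C3 is the carbonyl carbon, bonded to its oxygen and to both C7 and C5. C5 bears one hydrogen and is joined to C8 by the one carbon-carbon double bond of the ring. C8 bears the para-bromophenyl group and is singly bonded to C7. C7 is the saturated ring atom and a stereocentre, with the methoxy group and one hydrogen on it. The bromine and the benzene ring are attached at C8 and carry none of the changing bonds.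

C3-C7 breaks, and the four-membered ring is lost. C3-C5 rises to a double bond, C8-C7 rises to a double bond, and C5-C8 drops to a single bond. The product, `CO/[CH:7]=[C:8](/[CH:5]=[C:3]=O)c1ccc(Br)cc1`, is an open chain with two new double bonds: C3 now bears only its oxygen and C5, as the central carbon of the ketene unit, and C7 is now an alkene carbon, with the methoxy group and the para-bromophenyl group drawn on the same side of the new double bond.

Geometries from B3LYP-D3(BJ)/def2-SVP; on them electronic energies in the gas phase, barriers from the reactant at its lowest located minimum. From B3LYP-D3(BJ)/def2-SVP to ωB97M-V/def2-TZVP this step's barrier goes from 21.9 kcal/mol to 25.6 kcal/mol: by +3.7 kcal/mol. Among the 578 steps of its class computed alike the median move is +3.4 kcal/mol; between +2.4 kcal/mol and +4.4 kcal/mol lie eight of ten: this step lies inside that span. In eight of ten or more of these steps the class's median, added to the barrier at B3LYP-D3(BJ)/def2-SVP, gave the barrier at ωB97M-V/def2-TZVP to within 1.0 kcal/mol: on a next step of the class computed alike allow for that much. On this step itself 21.9 kcal/mol with the median added gives 25.3 kcal/mol, 0.3 kcal/mol from the 25.6 kcal/mol at ωB97M-V/def2-TZVP: within that allowance.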